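Start with `Cl[c:7]1o[cH:5][cH:2][cH:3]1`: a chlorine sits on C7, right beside the ring oxygen, and C5, on the other side of that oxygen, carries only a hydrogen. In `COC(OC)[CH:8]=[O:4]` the aldehyde carbon C8 carries a hydrogen, the doubly bonded O4 and a dimethoxymethyl group. The step as drawn is `Cl[c:7]1o[cH:5][cH:2][cH:3]1.COC(OC)[CH:8]=[O:4]>>COC(OC)[C@@H:8]1[C@@H:5]2O[C@@:7](Cl)([CH:3]=[CH:2]2)[O:4]1`. The step drawn here, read from left to right, is a hetero-Diels-Alder reaction of a diene with a heterodienophile. C5-C8 forms, C7-O4 forms, C8-O4 drops to a single bond, and C2-C3 rises to a double bond. At the transition state the reacting atoms form a ring of six atoms, and the path is exo.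

From these structures one would expect a hard climb. The forecaster reasoned that the diene would give up the special stabilisation of its ring, and that the strong pi bond of the carbonyl would have to open. It argued that the two methoxy groups would do little to activate the carbonyl. The forecaster judged C7 the less favourable end for the carbonyl oxygen to bond to, probably mistakenly: C5 should be the diene's more nucleophilic end and take the carbonyl carbon, leaving C7 for the oxygen. The forecaster expected lone-pair donation at C7 to pay back some of that cost. The reaction should then end only slightly downhill, close to thermoneutral.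

Now to the energies: energies are given in electronic energy at ωB97M-V/def2-TZVP//B3LYP-D3(BJ)/def2-SVP in the gas phase and a barrier is counted from the separated molecules, unless something else is named. The calculation arrives at a barrier of 19.8 kcal/mol above the separated molecules, in electronic energy at ωB97M-V/def2-TZVP//B3LYP-D3(BJ)/def2-SVP in the gas phase. As to the height of that climb, the blind forecast of 30.0 kcal/mol for the barrier in electronic energy above the separated molecules at ωB97M-V/def2-TZVP//B3LYP-D3(BJ)/def2-SVP in the gas phase lies 10.2 kcal/mol over the calculated value.

The same saddle point can be quoted in other kinds of energy. Zero-point motion comes in first, for a barrier of 21.5 kcal/mol above the separated molecules, in electronic energy with zero-point energy at ωB97M-V/def2-TZVP//B3LYP-D3(BJ)/def2-SVP in the gas phase. Enthalpy comes next, with a barrier of 20.6 kcal/mol above the separated molecules, in enthalpy at ωB97M-V/def2-TZVP//B3LYP-D3(BJ)/def2-SVP in the gas phase. Free energy stands at a barrier of 35.3 kcal/mol above the separated molecules, in free energy (harmonic, 1 atm) at ωB97M-V/def2-TZVP//B3LYP-D3(BJ)/def2-SVP in the gas phase. A different treatment of the low modes brings a barrier of 35.8 kcal/mol above the separated molecules, in free energy (low modes after Grimme, 1 atm) at ωB97M-V/def2-TZVP//B3LYP-D3(BJ)/def2-SVP in the gas phase. A standard state for dissolved species means that every reactant is counted at a fixed molar concentration, and not at a fixed gas pressure. Counted that way, the two free energies come to a barrier of 33.4 kcal/mol above the separated molecules, in free energy (harmonic, 1 M) at ωB97M-V/def2-TZVP//B3LYP-D3(BJ)/def2-SVP in the gas phase and a barrier of 33.9 kcal/mol above the separated molecules, in free energy (low modes after Grimme, 1 M) at ωB97M-V/def2-TZVP//B3LYP-D3(BJ)/def2-SVP in the gas phase.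

The method can also change while the structures stay put. Level after level on the same structures (the saddle point and the minima on both sides, from B3LYP-D3(BJ)/def2-SVP), the barrier in electronic energy above the separated molecules in the gas phase reads 17.9 kcal/mol at B3LYP-D3(BJ)/def2-SVP, 21.5 kcal/mol at B3LYP-D3(BJ)/def2-TZVP, 18.3 kcal/mol at M06-2X/6-31G(d), 14.4 kcal/mol at PBE0-D3(BJ)/def2-SVP and 19.8 kcal/mol at ωB97M-V/def2-TZVP. Each of these can be set against the level that made the geometry. First, in electronic energy in the gas phase, the change from B3LYP-D3(BJ)/def2-SVP to B3LYP-D3(BJ)/def2-TZVP//B3LYP-D3(BJ)/def2-SVP raises the barrier, counted from the separated molecules, by 3.6 kcal/mol. Then, in electronic energy in the gas phase, the change from B3LYP-D3(BJ)/def2-SVP to M06-2X/6-31G(d)//B3LYP-D3(BJ)/def2-SVP moves the barrier, counted from the separated molecules, by 0.4 kcal/mol: the two values count as about the same. Finally, in electronic energy in the gas phase, the change from B3LYP-D3(BJ)/def2-SVP to PBE0-D3(BJ)/def2-SVP//B3LYP-D3(BJ)/def2-SVP lowers the barrier, counted from the separated molecules, by 3.5 kcal/mol.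

That leaves where the step leads. The path ends with a reaction energy of -1.2 kcal/mol between the minima at the two ends of the path, in electronic energy at ωB97M-V/def2-TZVP//B3LYP-D3(BJ)/def2-SVP in the gas phase. The same path has a reaction energy of 5.6 kcal/mol between the minima at the two ends of the path, in electronic energy at B3LYP-D3(BJ)/def2-SVP in the gas phase. The two sides come to a reaction energy of -5.6 kcal/mol between the separate, relaxed molecules of the two sides, in electronic energy at ωB97M-V/def2-TZVP//B3LYP-D3(BJ)/def2-SVP in the gas phase. The blind forecast of -3.0 kcal/mol for the reaction energy in electronic energy between the separate, relaxed molecules of the two sides at ωB97M-V/def2-TZVP//B3LYP-D3(BJ)/def2-SVP in the gas phase lies 2.6 kcal/mol over the calculated value.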